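Notes to self on a four-centre fragmentation. What the forecaster could see: the drawn reactant `C=[CH:9]/[N:3]=[C:5](/N)[N:6](C)C`, the two products `C=[CH:9][N:6](C)C` and `N[C:5]#[N:3]`, and which bonds change. What it could not see: any energy, any length, any bond order from the calculation.

Reading the drawing myself. N6 is the dimethylamino nitrogen and is bonded to C5. C5 also bears an amino group and is double-bonded to N3. N3 is bonded to C9, the inner carbon of the vinyl group. In the step N6-C9 forms, while C9-N3 breaks and N6-C5 breaks. The reacting atoms N6, C5, N3 and C9 form a ring of four atoms at the saddle point. One molecule goes in and two molecules come out.

Now the forecast, kept brief. The forecaster reasoned that moving a nitrogen across a three-atom unit through a four-membered array has no good orbital pathway, so the barrier should be well above ordinary pericyclic values. It thought that the two amino groups on C5 would steady positive character there, and that the lone pair developing on N3 would help to push the vinyl carbon off. It reasoned that the pi bond of the vinyl group could take up the incoming nitrogen, so the barrier should come down somewhat from that of a bare hydrocarbon shift. The forecaster judged the energies of the two sides to be close, so the transition state should lie in the middle of the path. From that it expected both partial bonds at N6 to be long and alike, a balanced exchange.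

On to the calculation, geometry to begin with. At the start, the optimised structure has N6-C5 at 1.38 Å at the reactant end of the path and C9-N3 at 1.38 Å. The new bond is where I look next: the saddle point has N6-C9 at 1.64 Å at the transition state. The forecast of 2.05 Å for N6-C9 was 0.41 Å too long. For the old bond of the migrating nitrogen, the same structure shows N6-C5 at 1.50 Å. As for that distance, the forecast of 1.95 Å for N6-C5 was 0.45 Å too long. The third bond of the set is C9-N3, and C9-N3 at the transition state, 1.89 Å, is longer than N6-C5, 1.50 Å.

How far has each bond come? A convention is needed for this: by bond order is meant the Wiberg bond order in the IAO basis, by charge the IAO charge, at B3LYP-D3(BJ)/def2-SVP. Bond by bond, N6-C9 has made 65% of its change in bond order at the transition state, C9-N3 has made 57% of its change in bond order and N6-C5 has made 28% of its change in bond order. In the ordering that can be given, at the transition state, N6-C9 is further along than N6-C5, and at the transition state, C9-N3 is further along than N6-C5. Over the set, the three forming and breaking bonds have made 50% of their change in bond order on average at the transition state. Concerning the position on the path, the blind forecast that the transition state would be central holds: this is a central transition state.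

The motion through the saddle point comes with a single imaginary frequency of 536i cm-1, and within it C9-N3 makes up 63% of the stretching of the three forming and breaking bonds in the imaginary mode.

Energies come at the end of these notes. Convention: energies are given in electronic energy at ωB97M-V/def2-TZVP//B3LYP-D3(BJ)/def2-SVP in the gas phase, unless something else is named, and a barrier is counted from the minimum at the reactant end of the path. Between the two ends the calculation finds a reaction energy in electronic energy between the minima at the two ends of the path at ωB97M-V/def2-TZVP//B3LYP-D3(BJ)/def2-SVP in the gas phase that comes to 8.8 kcal/mol. At this level the product end lies further above the reactant end than the forecaster's guess of close energies implied. The climb comes out as a barrier of 73.0 kcal/mol in electronic energy above the minimum at the reactant end of the path at ωB97M-V/def2-TZVP//B3LYP-D3(BJ)/def2-SVP in the gas phase. The blind forecast of 44.0 kcal/mol for the barrier in electronic energy above the minimum at the reactant end of the path at ωB97M-V/def2-TZVP//B3LYP-D3(BJ)/def2-SVP in the gas phase was 29.0 kcal/mol too low.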